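The bonds to be made in `[CH:1]#[N+:9][NH-:4].CC(=O)O[C:6]1=[CH:5]CCC1>>CC(=O)O[C@:6]12CCC[C@H:5]1[CH:1]=[N:9][NH:4]2` are C1-C5 and N4-C6, and the multiple bonds to be reduced in order are C1-N9 and C5-C6. The step drawn here, read from left to right, is a 1,3-dipolar cycloaddition of a nitrile imine to an alkene. In the nitrile imine `[CH:1]#[N+:9][NH-:4]`, C1 carries one hydrogen and is joined to N9 by a triple bond. N9 bears the formal positive charge and is bonded to N4, which bears the formal negative charge and one hydrogen. These two hydrogens are the only substituents on the three-atom chain. The alkene `CC(=O)O[C:6]1=[CH:5]CCC1` has its double bond, C5-C6, inside a five-membered carbocycle. C6 carries the oxygen of an acetate group and C5 carries a hydrogen, so the two alkene carbons differ in what they bear. The other three ring atoms are methylene carbons. C1 bonds to C5, the alkene carbon with the hydrogen, and N4 bonds to C6, the carbon with the acetate oxygen. The triple bond C1-N9 drops to a double bond, and C5-C6 drops to a single bond. At the saddle point, the reacting atoms C1, C5, C6, N4 and N9 form a ring of five atoms. The product `CC(=O)O[C@:6]12CCC[C@H:5]1[CH:1]=[N:9][NH:4]2` contains a new five-membered ring of two nitrogens and three carbons, fused to the carbocycle along C5-C6, and both formal charges are gone. C6 now bears the acetate oxygen, N4, C5 and a ring methylene; C5 bears C1, C6, a ring methylene and its hydrogen. Electronic energies in the gas phase, barriers from the separated molecules; both levels on geometries from B3LYP-D3(BJ)/def2-SVP. The barrier of this step: 7.8 kcal/mol at M06-2X/def2-TZVP; 6.3 kcal/mol at ωB97M-V/def2-TZVP; the move, -1.5 kcal/mol. Its class, 173 steps computed alike, has a median of -1.2 kcal/mol for that change, with eight of ten from -1.7 kcal/mol to -0.7 kcal/mol: this step lies inside that span. In eight of ten or more of these steps the class's median, added to the barrier at M06-2X/def2-TZVP, gave the barrier at ωB97M-V/def2-TZVP to within 0.5 kcal/mol: on a next step of the class computed alike allow for that much. This step's own sum, 6.6 kcal/mol, misses its barrier at ωB97M-V/def2-TZVP by 0.3 kcal/mol: within the allowance.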